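In `C[n:7]1[n:2][n:5][c:6](-c2ccccc2-c2ccccc2)[n:8]1` the ring carries a methyl group on N7 and an aryl ring on C6, while N2, N5 and N8 carry no group at all. The step runs as `C[n:7]1[n:2][n:5][c:6](-c2ccccc2-c2ccccc2)[n:8]1>>C[N-:7][N+:8]#[C:6]c1ccccc1-c1ccccc1.[N:2]#[N:5]`: C6-N5 and N7-N2 break, N2 and N5 leave as dinitrogen, and C6, N8 and N7 remain joined in the other product.

Where does the one change sit? The aryl ring on C6 bears a second group on the carbon next to the one bonded to C6. That group is a phenyl ring in the phenyl member and a nitro group in the nitro member, `Cn1nnc(-c2ccccc2[N+](=O)[O-])n1`. It stands on no atom that gains or loses a bond, and on no neighbour of such an atom.

What should this change do to the barrier? The forecaster pictured negative charge building up on C6 on the way to the product. It reasoned that an electron-poor aryl ring should draw that density away. It also thought the nitro group would weaken the conjugation between the two rings in the reactant and so raise the starting point. The ortho phenyl group was expected to act as a weak, mostly neutral substituent. The forecaster expected the nitro member to have the lower barrier, and it guessed the size of the gap.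

Which member has the lower barrier? Unless something else is named, an energy here is an electronic energy at ωB97M-V/def2-TZVP on geometries from B3LYP-D3(BJ)/def2-SVP in the gas phase, and a barrier is counted from the reactant at its lowest located minimum. The blind forecast that the nitro member would have the lower barrier does not hold: the barrier in electronic energy above the reactant at its lowest located minimum at ωB97M-V/def2-TZVP//B3LYP-D3(BJ)/def2-SVP in the gas phase for the phenyl member, 49.9 kcal/mol, is lower than that for the nitro member, 52.0 kcal/mol. On the size of the gap, the blind forecast of 1.5 kcal/mol for the gap by which the nitro member would lie below the other, both barriers taken in electronic energy above the reactant at its lowest located minimum at ωB97M-V/def2-TZVP//B3LYP-D3(BJ)/def2-SVP in the gas phase, came out 3.6 kcal/mol too large. In the calculation, the barrier in electronic energy above the reactant at its lowest located minimum at ωB97M-V/def2-TZVP//B3LYP-D3(BJ)/def2-SVP in the gas phase of the nitro member lies 2.1 kcal/mol above that of the phenyl member.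

What do the two transition states look like? Bond orders are Wiberg bond orders in the IAO basis and charges are IAO charges, at B3LYP-D3(BJ)/def2-SVP. The transition state is late in both members. The two members are about the same in the mean share of their change in bond order that the two breaking bonds have made, the charge on C6, the charge on N2, the charge on N5 and the synchronicity, all at the transition state.

What about the atom that carries the methyl group? The calculation has N7 with a charge of -0.17 e at the transition state of the phenyl member and N7 with a charge of -0.15 e at the transition state of the nitro member.

Where does the step end? The reaction energy in electronic energy between the separate, relaxed molecules of the two sides at ωB97M-V/def2-TZVP//B3LYP-D3(BJ)/def2-SVP in the gas phase for the phenyl member, 24.5 kcal/mol, and that for the nitro member, 25.1 kcal/mol, are about the same.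

And what of the barriers on the method that gave the geometries? The barrier in electronic energy above the reactant at its lowest located minimum at B3LYP-D3(BJ)/def2-SVP in the gas phase for the phenyl member, 41.6 kcal/mol, is lower than that for the nitro member, 42.7 kcal/mol.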